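A: Start with `O=[C:7]1[CH2:3][C@H:5](c2ccncc2)[O:8]1`, which holds a ring of four atoms.

B: What sits on those atoms?

A: C5 bears the pyridine ring, one hydrogen and O8. C3 is a methylene group bonded to C5 and C7. C7 is the carbonyl carbon, and O8 links it back to C5.

B: And the step as drawn?

A: The step is `O=[C:7]1[CH2:3][C@H:5](c2ccncc2)[O:8]1>>O=[C:7]=[O:8].c1cc([CH:5]=[CH2:3])ccn1`. Two bonds break, C3-C7 and C5-O8. C3-C5 rises to a double bond, and O8-C7 rises to a double bond. The step drawn here, read from left to right, is a loss of carbon dioxide from a beta-lactone ([2+2] cycloreversion to an alkene).

B: What would one expect from the structures alone?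

A: The forecaster reasoned that relief of the small ring should favour the products. It expected carbon dioxide and an alkene conjugated with the pyridine ring to add to that drive. It judged that trading two sigma bonds for two pi bonds would offset part of this, but that the balance should stay downhill.

B: And the climb?

A: The forecaster pictured partial charges at C5 and O8 at the saddle point. It expected the pyridine ring to help a positive charge at C5 only modestly. It reasoned that the barrier should still sit somewhat below that of an unsubstituted beta-lactone.

B: In what energy are we counting?

A: For all that follows, energies are given in electronic energy at ωB97M-V/def2-TZVP//B3LYP-D3(BJ)/def2-SVP in the gas phase, unless something else is named, and a barrier is counted from the reactant at its lowest located minimum.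

B: How high is the saddle point, then?

A: The calculation finds a barrier of 42.0 kcal/mol in electronic energy above the reactant at its lowest located minimum at ωB97M-V/def2-TZVP//B3LYP-D3(BJ)/def2-SVP in the gas phase.

B: And beside the forecast figure?

A: The blind forecast of 35.0 kcal/mol for the barrier in electronic energy above the reactant at its lowest located minimum at ωB97M-V/def2-TZVP//B3LYP-D3(BJ)/def2-SVP in the gas phase lies 7.0 kcal/mol under the calculated value.

B: Is there a second starting point?

A: The minimum at the reactant end of the path is one, and it carries a barrier of 42.0 kcal/mol in electronic energy above the minimum at the reactant end of the path at ωB97M-V/def2-TZVP//B3LYP-D3(BJ)/def2-SVP in the gas phase.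

B: What do other levels say on these geometries?

A: With the saddle point and the minima on both sides kept as optimised at B3LYP-D3(BJ)/def2-SVP, the barrier in electronic energy above the reactant at its lowest located minimum in the gas phase comes to 35.2 kcal/mol at B3LYP-D3(BJ)/def2-SVP, 35.3 kcal/mol at B3LYP/6-31G(d), 45.8 kcal/mol at M06-2X/6-31G(d), 38.0 kcal/mol at PBE0-D3(BJ)/def2-TZVP and 42.0 kcal/mol at ωB97M-V/def2-TZVP.

B: What does each shift come to?

A: Take them one at a time. In electronic energy in the gas phase, the change from B3LYP-D3(BJ)/def2-SVP to B3LYP/6-31G(d)//B3LYP-D3(BJ)/def2-SVP moves the barrier, counted from the reactant at its lowest located minimum, by 0.1 kcal/mol, which counts as about the same. Next, in electronic energy in the gas phase, the change from B3LYP-D3(BJ)/def2-SVP to PBE0-D3(BJ)/def2-TZVP//B3LYP-D3(BJ)/def2-SVP raises the barrier, counted from the reactant at its lowest located minimum, by 2.8 kcal/mol. Beside that, in electronic energy in the gas phase, the change from B3LYP-D3(BJ)/def2-SVP to M06-2X/6-31G(d)//B3LYP-D3(BJ)/def2-SVP raises the barrier, counted from the reactant at its lowest located minimum, by 10.6 kcal/mol.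

B: Where does the step lead?

A: The path ends with a reaction energy in electronic energy between the minima at the two ends of the path at ωB97M-V/def2-TZVP//B3LYP-D3(BJ)/def2-SVP in the gas phase that comes to -13.3 kcal/mol. The same two minima carry a reaction energy in electronic energy between the minima at the two ends of the path at B3LYP-D3(BJ)/def2-SVP in the gas phase that comes to -16.3 kcal/mol. The separated products have a reaction energy in electronic energy between the separate, relaxed molecules of the two sides at ωB97M-V/def2-TZVP//B3LYP-D3(BJ)/def2-SVP in the gas phase that comes to -10.2 kcal/mol. The blind forecast of -13.0 kcal/mol for the reaction energy in electronic energy between the separate, relaxed molecules of the two sides at ωB97M-V/def2-TZVP//B3LYP-D3(BJ)/def2-SVP in the gas phase lies 2.8 kcal/mol under the calculated value.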